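I start from the drawing: `C[CH2:3][OH:5].Fc1ccc(C[CH:4]=[O:7])cc1>>C[CH:3]=[O:5].Fc1ccc(C[CH2:4][OH:7])cc1`. On the left, C3 carries a methyl group, the hydroxyl oxygen O5 with H5 on it, and H3. C4 is an aldehyde carbon. It has O7 as its carbonyl oxygen, and next to it stands a methylene group that links it to a benzene ring with fluorine opposite that link.

Now the hydrogens. H3 goes from C3 to C4, so H3-C3 breaks and H3-C4 forms. H5 goes from O5 to O7, so O5-H5 breaks and H5-O7 forms. C3-O5 rises to a double bond. C4-O7 drops to a single bond. That makes two bonds forming and two breaking. As drawn, from left to right, this step is an uncatalysed transfer of two hydrogens from an alcohol to a carbonyl group.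

The saddle point and the minima on both sides were optimised at B3LYP-D3(BJ)/def2-SVP. Every other level here is a single point on those geometries. I have three questions. How high is the barrier? What does each level give for it? What reaction energy goes with each?

Unless something else is named, barriers are counted from the separated molecules and given in electronic energy, in the gas phase, at B3LYP-D3(BJ)/def2-SVP. I begin with the level of the geometry, and there the calculation finds an 18.3 kcal/mol barrier at B3LYP-D3(BJ)/def2-SVP in the gas phase, in electronic energy, above the separated molecules.

I hold the functional and take another basis set, which gives a 21.4 kcal/mol barrier at B3LYP-D3(BJ)/6-31G(d)//B3LYP-D3(BJ)/def2-SVP in the gas phase, in electronic energy, above the separated molecules. One more basis set with that functional brings a 23.0 kcal/mol barrier at B3LYP-D3(BJ)/def2-TZVP//B3LYP-D3(BJ)/def2-SVP in the gas phase, in electronic energy, above the separated molecules. Now I hold the basis set of the geometry and take another functional, and that gives a 21.6 kcal/mol barrier at ωB97X-D/def2-SVP//B3LYP-D3(BJ)/def2-SVP in the gas phase, in electronic energy, above the separated molecules. The last level on my list gives a 25.5 kcal/mol barrier at M06-2X/def2-TZVP//B3LYP-D3(BJ)/def2-SVP in the gas phase, in electronic energy, above the separated molecules.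

Now the balance between the two sides of the step. I keep the same order. The level of the geometry has a -2.8 kcal/mol reaction energy at B3LYP-D3(BJ)/def2-SVP in the gas phase, in electronic energy, between the separate, relaxed molecules of the two sides. The next basis set yields a -2.6 kcal/mol reaction energy at B3LYP-D3(BJ)/6-31G(d)//B3LYP-D3(BJ)/def2-SVP in the gas phase, in electronic energy, between the separate, relaxed molecules of the two sides. After it comes a -2.1 kcal/mol reaction energy at B3LYP-D3(BJ)/def2-TZVP//B3LYP-D3(BJ)/def2-SVP in the gas phase, in electronic energy, between the separate, relaxed molecules of the two sides. The next functional gives a -3.0 kcal/mol reaction energy at ωB97X-D/def2-SVP//B3LYP-D3(BJ)/def2-SVP in the gas phase, in electronic energy, between the separate, relaxed molecules of the two sides. I close this list with a -2.6 kcal/mol reaction energy at M06-2X/def2-TZVP//B3LYP-D3(BJ)/def2-SVP in the gas phase, in electronic energy, between the separate, relaxed molecules of the two sides.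

One question remains: how far does each barrier lie from the one at the level of the geometry? I take the basis sets again. From B3LYP-D3(BJ)/def2-SVP to B3LYP-D3(BJ)/6-31G(d)//B3LYP-D3(BJ)/def2-SVP the barrier, counted from the separated molecules, rises by 3.1 kcal/mol; both barriers are in electronic energy in the gas phase. From B3LYP-D3(BJ)/def2-SVP to B3LYP-D3(BJ)/def2-TZVP//B3LYP-D3(BJ)/def2-SVP the barrier, counted from the separated molecules, rises by 4.7 kcal/mol; both barriers are in electronic energy in the gas phase. Then I turn to the other two functionals. From B3LYP-D3(BJ)/def2-SVP to ωB97X-D/def2-SVP//B3LYP-D3(BJ)/def2-SVP the barrier, counted from the separated molecules, rises by 3.3 kcal/mol; both barriers are in electronic energy in the gas phase. From B3LYP-D3(BJ)/def2-SVP to M06-2X/def2-TZVP//B3LYP-D3(BJ)/def2-SVP the barrier, counted from the separated molecules, rises by 7.2 kcal/mol; both barriers are in electronic energy in the gas phase.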